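Two bonds have to be made in `C/[N:2]=[N+:4](\C)[N-:3]C.C[C:1]#[C:9]Br>>C[N:2]1[N:4](C)[N:3](C)[C:9](Br)=[C:1]1C`: N2-C1 and N3-C9. No bond has to be broken outright; what is given up is bond order between atoms that stay joined. N2-N4 drops to a single bond and C1-C9 drops to a double bond. N4-N3 is drawn as a single bond on both sides of the arrow.

The nitrogen component `C/[N:2]=[N+:4](\C)[N-:3]C` is an open chain of three nitrogen atoms, each bearing one methyl group, with N2 at one end, N4 in the middle and N3 at the other end. As drawn, N2 is double-bonded to N4, the formal positive charge stands on N4 and the formal negative charge on N3. The alkyne `C[C:1]#[C:9]Br` carries a methyl group on C1 and a bromine atom on C9, and these two carbon atoms share the triple bond. The labels join N2 to the methyl-bearing carbon and N3 to the bromine-bearing carbon. The chain has a methyl group at both ends, so the two carbon atoms can be joined to those ends either way round and the same ring results as drawn. The product `C[C:1]1=[C:9](Br)[N:3](C)[N:4](C)[N:2]1C` is a five-membered ring of N2, N4, N3, C9 and C1, with a methyl group on each of the three adjacent nitrogen atoms, a double bond between C1 and C9, and no formal charge left in the drawing.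

Between the two sides stands a saddle point at which the reacting atoms form a ring of five atoms. How high does that saddle point stand above the complex of the two partners?

Each number in a solvent rests on single points at the gas-phase geometries, in electronic energy at B3LYP-D3(BJ)/def2-SVP, and is set against the gas phase; the barrier is counted from the complex of the two partners; up to 0.5 kcal/mol counts as about the same. The calculation gives a barrier of 16.8 kcal/mol in the gas phase. Both bonds being made reach from the ends of the nitrogen chain to the carbon atoms of the alkyne. For acetonitrile, the conductor-like model lowers the barrier by 0.5 kcal/mol; SMD lowers it by 1.2 kcal/mol: the first counts as about the same as in the gas phase. The bromine atom on C9 and the methyl group on C1 stay attached throughout the step. For toluene, the conductor-like model lowers the barrier by 0.2 kcal/mol; SMD lowers it by 0.6 kcal/mol: the first counts as about the same as in the gas phase. Between the two solvents in the conductor-like model the barrier differs by 0.3 kcal/mol, which counts as about the same. The three methyl groups on nitrogen also stay where they are drawn, one each on N2, N4 and N3. By charge is meant the IAO charge. The labelled atoms are N2, N4 and N3 of the chain and C1 and C9 of the alkyne: at them N2-C1 and N3-C9 form, N2-N4 drops to a single bond, C1-C9 drops to a double bond, and N4-N3 stands single in both drawings. At the transition state the labelled atoms bear 0.23 e less charge, signs aside, than at the reactant end of the path. Take 100 steps computed alike whose labelled atoms bear over 0.10 e less charge, signs aside, at the transition state: acetonitrile in the conductor-like model lowers the barrier in 30 of them, leaves it about the same in 35 and raises it in 35; this step is among the 35 with about the same barrier; in SMD acetonitrile lowers this step's barrier.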